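Two new bonds have to be made in `CC[N-:5]/[N+:8](C)=[N:6]/C.CO[CH:4]=[CH2:1]>>CC[N:5]1[N:8](C)[N:6](C)[C@H:4](OC)[CH2:1]1`: N6-C4 and N5-C1. C4-C1 is drawn double in the alkene and drops to a single bond; N6-N8 is drawn double in the other partner and drops to a single bond as well. Every atom stays joined to its old neighbours, and N5-N8 is drawn as a single bond on both sides of the arrow. As drawn, from left to right, this step is a 1,3-dipolar cycloaddition of an azimine to an alkene.

The three nitrogens of `CC[N-:5]/[N+:8](C)=[N:6]/C` form a chain that runs N5, N8, N6, with N8 in the middle. N5 carries the ethyl group and the formal negative charge, N8 a methyl group and the formal positive charge, and N6 a methyl group. In `[CH2:1]=[CH:4]OC` the methoxy group stands on C4, and C1 is the methylene end. The drawing pairs N5 with C1 and N6 with C4, so the carbon with the methoxy group ends up next to N6, and the nitrogen with the ethyl group next to the methylene carbon. The drawn product is `CC[N:5]1[CH2:1][C@@H:4](OC)[N:6](C)[N:8]1C`, a five-membered ring made of N5, N8, N6, C4 and C1 that carries no formal charge. The transition state of the calculation has the endo shape, with the methoxy group as reference, and its reacting atoms form a ring of five atoms.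

For everything that comes next, the level is B3LYP-D3(BJ)/def2-SVP in the gas phase, the energies are given in electronic energy and a barrier is counted from the complex of the two partners, unless something else is named. Likewise, by bond order is meant the Wiberg bond order in the IAO basis, by charge the IAO charge. The pairs of atoms to watch are N6-C4 and N5-C1: once 3% of the stretch of the path in which the bonds change lies behind, the electronic energy at B3LYP-D3(BJ)/def2-SVP in the gas phase has come to 8.3 kcal/mol above the complex of the two partners; N6-C4 measures 2.61 Å (bond order 0.06), N5-C1 measures 2.58 Å (0.07). Where on the stretch does the transition state lie? The transition state comes at 47% of the stretch of the path in which the bonds change. How high does the transition state stand? The computed climb is a barrier of 21.3 kcal/mol at B3LYP-D3(BJ)/def2-SVP in the gas phase, in electronic energy, above the complex of the two partners, set beside a barrier of 24.4 kcal/mol at ωB97M-V/def2-TZVP//B3LYP-D3(BJ)/def2-SVP in the gas phase, in electronic energy, above the complex of the two partners. How far have the two forming bonds changed at that point? The two forming bonds have made 40% of their change in bond order at the transition state, on average: by that measure (under 40% early, over 60% late) it is central; where it lies on the way, in per cent of the stretch, is another measure. Along the path the bonds change in one stage.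

The atoms to look at are again N6, C4, N5 and C1: once 100% of the stretch of the path in which the bonds change lies behind, the electronic energy at B3LYP-D3(BJ)/def2-SVP in the gas phase has come to 18.8 kcal/mol below the complex of the two partners; N6-C4 measures 1.55 Å (bond order 0.94), N5-C1 measures 1.52 Å (0.97). At 100% of that stretch the path is not yet at its end: the energy there lies 7.0 kcal/mol above the minimum at the product end of the path. The calculation gives a reaction energy of -25.8 kcal/mol at B3LYP-D3(BJ)/def2-SVP in the gas phase, in electronic energy, between the minima at the two ends of the path.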